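We have two bonds to make in `CC1(C)CC(=O)[N-:5][N+:1]1=[CH2:2].[CH2:6]=[O:8]>>CC1(C)CC(=O)[N:5]2[N:1]1[CH2:2][CH2:6][O:8]2`: C2-C6 and N5-O8. On the same board, C2-N1 drops to a single bond and C6-O8 drops to a single bond. The left-hand partner is a five-membered ring with two methyl groups on one carbon. N1 carries the formal positive charge, N5 carries the formal negative charge, and C2 is a methylene end on N1. C6 and O8 are the carbon and the oxygen of the carbonyl group. A new ring closes through C2-C6 and N5-O8, and we arrive at `CC1(C)CC(=O)N2OCCN21`.

As drawn, from left to right, this step is a 1,3-dipolar cycloaddition of an azomethine imine to a carbonyl group.

This way round is one of two ways in which these two partners could add; calculation alone does not settle which way such partners take in an experiment.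

How high is the saddle point between these structures? What happens to that height as we move from one kind of energy to the next, and where do we begin the count?

We agree on one convention: energies are given in electronic energy at ωB97M-V/def2-TZVP//B3LYP-D3(BJ)/def2-SVP in the gas phase and a barrier is counted from the separated molecules, unless something else is named. For the bare saddle point, the calculation gives a 17.1 kcal/mol barrier in electronic energy above the separated molecules at ωB97M-V/def2-TZVP//B3LYP-D3(BJ)/def2-SVP in the gas phase. Zero-point energy comes next on the board, with a 20.1 kcal/mol barrier in electronic energy with zero-point energy above the separated molecules at ωB97M-V/def2-TZVP//B3LYP-D3(BJ)/def2-SVP in the gas phase.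

The enthalpy of activation is the heat taken up at constant pressure in going from the starting molecules to the saddle point. For this step we write down an 18.7 kcal/mol barrier in enthalpy above the separated molecules at ωB97M-V/def2-TZVP//B3LYP-D3(BJ)/def2-SVP in the gas phase.

Free energy follows, and here the step carries a 32.3 kcal/mol barrier in free energy (harmonic, 1 atm) above the separated molecules at ωB97M-V/def2-TZVP//B3LYP-D3(BJ)/def2-SVP in the gas phase. Treating the low modes after Grimme, we write a 32.1 kcal/mol barrier in free energy (low modes after Grimme, 1 atm) above the separated molecules at ωB97M-V/def2-TZVP//B3LYP-D3(BJ)/def2-SVP in the gas phase. Changing the standard state, we have a 30.4 kcal/mol barrier in free energy (harmonic, 1 M) above the separated molecules at ωB97M-V/def2-TZVP//B3LYP-D3(BJ)/def2-SVP in the gas phase. With the low modes after Grimme as well, we reach a 30.2 kcal/mol barrier in free energy (low modes after Grimme, 1 M) above the separated molecules at ωB97M-V/def2-TZVP//B3LYP-D3(BJ)/def2-SVP in the gas phase.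

Up to now every count has started from the separated molecules. Where else can it begin? The two partners also form a complex, and from that minimum the calculation finds a 25.2 kcal/mol barrier in electronic energy above the complex of the two partners at ωB97M-V/def2-TZVP//B3LYP-D3(BJ)/def2-SVP in the gas phase. In free energy, that same zero carries a 28.6 kcal/mol barrier in free energy (low modes after Grimme, 1 M) above the complex of the two partners at ωB97M-V/def2-TZVP//B3LYP-D3(BJ)/def2-SVP in the gas phase. Counted from the complex of the two partners the barrier in electronic energy at B3LYP-D3(BJ)/def2-SVP in the gas phase is 10.0 kcal/mol higher than counted from the separated molecules. Keep basis-set superposition in mind: with a double-zeta basis, partners that sit close use each other's basis functions, so the complex and the saddle point both come out a few kcal/mol too low relative to the separated molecules.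

Where does the step lead? We find a reaction energy that comes to 11.7 kcal/mol in electronic energy between the minima at the two ends of the path at ωB97M-V/def2-TZVP//B3LYP-D3(BJ)/def2-SVP in the gas phase. We also have a reaction energy that comes to 17.7 kcal/mol in electronic energy between the minima at the two ends of the path at B3LYP-D3(BJ)/def2-SVP in the gas phase.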